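`Clc1cccc([C:11]2=[CH:3][CH2:5][CH:7]=[CH:6][CH2:10]2)c1`

A chlorophenyl group sits on C11, and C11 is the direct neighbour of C10, one of the two reacting carbons in the step as drawn: `Clc1cccc([C:11]2=[CH:3][CH2:5][CH:7]=[CH:6][CH2:10]2)c1>>Clc1cccc(-[c:11]2[cH:3][cH:5][cH:7][cH:6][cH:10]2)c1.[H][H]`. The step drawn here, read from left to right, is a loss of dihydrogen from a cyclohexa-1,4-diene to an arene. The left-hand molecule, `Clc1cccc([C:11]2=[CH:3][CH2:5][CH:7]=[CH:6][CH2:10]2)c1`, is built from two six-membered rings joined by one single bond. One is a benzene ring with its chlorine meta to that link; the other is the diene ring. C10 is a methylene carbon between C11 and C6, and it carries H10 and a second hydrogen. C5, the other methylene carbon, stands between C3 and C7, and it carries H5 and a second hydrogen. C3, C6 and C7 carry one hydrogen each, and C11 carries none. The double bonds of the diene ring are C3-C11 and C6-C7. On the right stand two molecules. The larger one, `Clc1cccc(-[c:11]2[cH:3][cH:5][cH:7][cH:6][cH:10]2)c1`, is a chlorobiphenyl whose second ring is drawn as an arene, with C10 and C5 bearing one hydrogen each. The other is dihydrogen, `[H][H]`. The new bond is H5-H10. The bonds that are gone are C5-H5 and C10-H10. Reaction energies are differences between the separate, relaxed molecules of the two sides; all energies are electronic energies in the gas phase; both levels are run on one set of geometries, from B3LYP-D3(BJ)/def2-SVP. From B3LYP/def2-SVP to B3LYP-D3(BJ)/def2-SVP this step's reaction energy goes from -2.9 kcal/mol to -1.6 kcal/mol; the shift is +1.3 kcal/mol. In this class, with 117 steps counted, the same change of level shifts the reaction energy by +1.3 kcal/mol in the median, by +1.2 kcal/mol to +1.9 kcal/mol in eight of ten; this step is among those counted and lies inside that span. For a further step of this class, the reaction energy at B3LYP-D3(BJ)/def2-SVP is estimated as the one at B3LYP/def2-SVP plus 1.3 kcal/mol, allowing 0.6 kcal/mol, as far as that span reaches from the median; it is the shift's spread that the margin measures: how near either level comes to the true value is another matter. Worked on this step, -2.9 kcal/mol plus 1.3 kcal/mol makes -1.6 kcal/mol: the value at B3LYP-D3(BJ)/def2-SVP, to the tenth.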